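`CC/[CH:6]=[CH:4]\[CH2:8][B:1](C)C`

The bonds to be made and broken, B1-C6 and B1-C8, lie between the labelled atoms of the reaction `CC/[CH:6]=[CH:4]\[CH2:8][B:1](C)C>>CC[C@@H:6]([CH:4]=[CH2:8])[B:1](C)C`. As drawn, from left to right, this step is a 1,3-borotropic shift of an allylboron compound.

What is the reactant? It is an open carbon chain with a boron atom at one end. B1 bears two methyl groups and C8, which gives it three carbon neighbours and no formal charge. C8 is a methylene group that links B1 to C4. C4 bears one hydrogen and is double-bonded to C6. C6 bears one hydrogen and an ethyl group. As drawn, the ethyl group and C8 stand cis across that double bond.

What changes at boron? B1-C8 breaks and B1-C6 forms. C8 and C6 are the two ends of the three-carbon unit, with C4 in the middle, and neither end is bonded to boron on both sides of the arrow. The two methyl groups stay on B1.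

What changes along the carbon chain? C8-C4 rises to a double bond. C4-C6 drops to a single bond. The three carbons remain linked in the same sequence, the ethyl group stays on C6, and no hydrogen changes its atom.

What is new in the product? C8 is now a terminal methylene group, double-bonded to C4. C6 now bears boron, hydrogen, the ethyl group and the vinyl group made up of C4 and C8. These are four different groups, which makes C6 a stereocentre, drawn with one configuration.

The geometries come from B3LYP-D3(BJ)/def2-SVP; the barriers, electronic energies in the gas phase, count from the reactant at its lowest located minimum. The barrier of this step: 12.7 kcal/mol at M06-2X/def2-TZVP; 14.3 kcal/mol at ωB97M-V/def2-TZVP; the move, +1.6 kcal/mol. The 131 steps of its class computed alike show +1.5 kcal/mol in the median for that change, eight of ten between +1.2 kcal/mol and +1.8 kcal/mol: this step lies inside that span. Add the class's median to a barrier at M06-2X/def2-TZVP: in eight of ten or more of these steps the sum lay within 0.3 kcal/mol of the barrier at ωB97M-V/def2-TZVP; on a next step of the class allow for as much. For this step too the sum came within the allowance: 14.2 kcal/mol, 0.1 kcal/mol from its barrier at ωB97M-V/def2-TZVP; with nothing added the two barriers lie 1.6 kcal/mol apart; this step is itself among the 131 steps counted.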